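The bonds to be made and broken, by atom label, come straight off `CC/[C:8](=[N:9]\C)[C:4](C)=[N+:1]=[N-:2]>>CC[c:8]1[n:9](C)[n:2][n:1][c:4]1C`. As drawn, from left to right, this step is a ring closure of an alpha-diazoimine to a 1,2,3-triazole.

N9-N2 is the one bond that forms, and no bond breaks. The reacting atoms make up an open chain in the reactant: N9, C8, C4, N1, N2. N9 is the imine nitrogen, double-bonded to C8 and carrying a methyl group. C8 carries an ethyl group and is singly bonded to C4. C4 carries a methyl group and is the carbon of the diazo group, double-bonded to N1, and N1 has the formal positive charge. N1 is double-bonded in turn to the terminal nitrogen N2, which has the formal negative charge and nothing else attached. As drawn, the methyl on N9 stands cis to the ethyl group across N9-C8, which puts the lone pair of N9 on the side of C4. No hydrogen moves in this step, and the methyl groups and the ethyl group all stay on their atoms.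

So the two ends of the chain, N9 and N2, are the atoms that have to meet. Once N9-N2 closes, the chain is a five-membered ring of N9, C8, C4, N1 and N2, with three nitrogens in a row. N9-C8 and C4-N1 drop to single bonds and C8-C4 gains double-bond character. N1-N2 is drawn as a double bond on both sides, so the drawing alone shows no change there. The product has no formal charges as drawn, and N9 now bears its methyl group and bonds to both C8 and N2.

The geometries come from B3LYP-D3(BJ)/def2-SVP; the barriers, electronic energies in the gas phase, count from the reactant at its lowest located minimum. This step's barrier reads 8.0 kcal/mol at B3LYP/def2-SVP and 7.7 kcal/mol at B3LYP-D3(BJ)/def2-SVP, a move by -0.3 kcal/mol. The 64 steps of its class computed alike show -0.6 kcal/mol in the median for that change, eight of ten between -1.0 kcal/mol and +0.2 kcal/mol: this step lies inside that span. A next step of this class computed alike: its barrier at B3LYP/def2-SVP plus the class's median, give or take 0.8 kcal/mol, is what to expect at B3LYP-D3(BJ)/def2-SVP: it held in eight of ten or more of these steps. For this step too the sum came within the allowance: 7.4 kcal/mol, 0.3 kcal/mol from its barrier at B3LYP-D3(BJ)/def2-SVP.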